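Two molecules go in, and two different rings can come out. The reaction as drawn for path 2 is `Br[C:9]#[N+:7][O-:3].C/[CH:1]=[CH:8]\c1ccccc1Cl>>C[C@H:1]1[O:3][N:7]=[C:9](Br)[C@H:8]1c1ccccc1Cl`. One partner is `Br[C:9]#[N+:7][O-:3]`, a chain of carbon, nitrogen and oxygen with bromine on C9. The other is the alkene `C/[CH:1]=[CH:8]\c1ccccc1Cl`, with a methyl group on C1 and a benzene ring carrying chlorine on C8. The two ends of the chain are C9 and O3, and each of them has to bond to one alkene carbon, so two bonds form and a ring of five atoms closes.

The fork lies in which end goes to which carbon. On path 2, C9-C8 and O3-C1 form, and the product is `C[C@H:1]1[O:3][N:7]=[C:9](Br)[C@H:8]1c1ccccc1Cl`. There the ring oxygen is bonded to the carbon with the methyl group, and the carbon with bromine is bonded to the carbon with the benzene ring. On path 1, C9-C1 and O3-C8 form, and the product is `C[C@H]1C(Br)=NO[C@H]1c1ccccc1Cl`. There the ring oxygen is bonded to the carbon with the benzene ring, and the carbon with bromine is bonded to the carbon with the methyl group. In both products the carbon-nitrogen link, drawn triple in the starting chain, is drawn double, and the alkene link is drawn single.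

That leaves several open questions. How far have the new bonds come at each transition state? How high is each barrier? What charge do the reacting atoms carry on each path? Do the two rings differ in energy?

Begin with the bonds. By bond order is meant the Wiberg bond order in the IAO basis, by charge the IAO charge, at B3LYP-D3(BJ)/def2-SVP. Take the pairing that joins C9 to C8: C9-C8 has covered 26% of the way to its product bond order at the transition state of path 2. At its oxygen end, O3-C1 has covered 22% of the way to its product bond order. Now the opposite pairing, which joins C9 to C1: C9-C1 has covered 26% of the way to its product bond order at the transition state of path 1. At its oxygen end, O3-C8 has covered 18% of the way to its product bond order.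

Next come the barriers, both measured from the same two starting molecules. Unless something else is named, barriers are counted from the separated molecules and given in electronic energy, in the gas phase, at ωB97M-V/def2-TZVP//B3LYP-D3(BJ)/def2-SVP. Setting the two paths side by side, from path 2 to path 1 the barrier in electronic energy above the separated molecules at ωB97M-V/def2-TZVP//B3LYP-D3(BJ)/def2-SVP in the gas phase goes up by 1.8 kcal/mol, from 9.8 kcal/mol to 11.6 kcal/mol. With both barriers in hand, path 2 is favoured over path 1, of the paths computed.

Where do these transition states stand on the way from the starting molecules to the rings? The transition state is early in both paths.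

Now the charges on the atoms that are joining up. For the carbon end of the chain and its alkene partner, the calculation places -0.12 e on C9 at the transition state of path 2 and -0.17 e on C8. The oxygen end and its partner carry -0.32 e on O3 and -0.07 e on C1. The opposite pairing has -0.14 e on C9 at the transition state of path 1 and -0.12 e on C1. Its oxygen end and partner carry -0.30 e on O3 and -0.12 e on C8.

What about the two finished rings? The reaction energy in electronic energy between the separate, relaxed molecules of the two sides at ωB97M-V/def2-TZVP//B3LYP-D3(BJ)/def2-SVP in the gas phase on path 2, -59.8 kcal/mol, and that on path 1, -59.2 kcal/mol, are about the same.

One more pair of barriers remains, from the method that supplied the structures: the barrier in electronic energy above the separated molecules at B3LYP-D3(BJ)/def2-SVP in the gas phase on path 2, 4.8 kcal/mol, is lower than that on path 1, 5.9 kcal/mol.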